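Question: for the loss of carbon dioxide from `C[C:6]1(C)[C:5](=O)[O:9][C@:7]1(C)O`, how does the barrier differ from one level of theory to another when the geometries are kept?

Two bonds have to be broken, C6-C5 and C7-O9, and no bond is made between atoms that were unbonded. With labels the step is `C[C:6]1(C)[C:5](=O)[O:9][C@:7]1(C)O>>C[C:6](C)=[C:7](C)O.O=[C:5]=[O:9]`. In the reactant `C[C:6]1(C)[C:5](=O)[O:9][C@:7]1(C)O` the atoms C6, C5, O9 and C7 are joined in a ring of four members. C6 carries two methyl groups, C5 carries the carbonyl oxygen, and C7 carries a methyl group and a hydroxyl group. When the two ring bonds are cut, the ring falls into two pieces. One piece keeps C6 and C7, and C7-C6 rises to a double bond, which gives the enol `CC(C)=C(C)O`. The other piece keeps C5 and O9, and C5-O9 rises to a double bond, which gives `O=C=O`. At the saddle point the reacting atoms form a ring of four atoms.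

The saddle point and the minima on both sides of it were optimised at one level, and each further level enters as a single point on those geometries. As for the conventions, the level is B3LYP-D3(BJ)/def2-SVP in the gas phase and the energies are given in electronic energy, unless something else is named; a barrier is counted from the minimum at the reactant end of the path.

What remains open? By how much does the barrier differ once the other levels are applied to these geometries, and in which direction? How high is the barrier at each of them?

The shifts are taken in the order of the level names, starting with the level that has the same basis set as the geometry's own. Set against B3LYP-D3(BJ)/def2-SVP, B3LYP/def2-SVP//B3LYP-D3(BJ)/def2-SVP moves the barrier, counted from the minimum at the reactant end of the path, by 1.0 kcal/mol, which counts as about the same, both in electronic energy in the gas phase. Next come the two levels with the other basis set. Set against B3LYP-D3(BJ)/def2-SVP, M06-2X/def2-TZVP//B3LYP-D3(BJ)/def2-SVP raises the barrier, counted from the minimum at the reactant end of the path, by 4.9 kcal/mol, both in electronic energy in the gas phase. For the remaining level, set against B3LYP-D3(BJ)/def2-SVP, ωB97M-V/def2-TZVP//B3LYP-D3(BJ)/def2-SVP raises the barrier, counted from the minimum at the reactant end of the path, by 4.7 kcal/mol, both in electronic energy in the gas phase.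

With the shifts stated, the barriers themselves answer the second question, in the same order of levels. According to the calculations, the barrier in electronic energy above the minimum at the reactant end of the path in the gas phase, always with the saddle point and the minima on both sides as optimised at B3LYP-D3(BJ)/def2-SVP, comes to 25.7 kcal/mol at B3LYP-D3(BJ)/def2-SVP, 26.7 kcal/mol at B3LYP/def2-SVP, 30.6 kcal/mol at M06-2X/def2-TZVP and 30.4 kcal/mol at ωB97M-V/def2-TZVP.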